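A: For the step `CS[C:3](=[S:8])[O:5][CH2:7]/[CH:9]=[CH:1]/CC#N>>CS[C:3]([S:8][C@H:1](CC#N)[CH:9]=[CH2:7])=[O:5]`, which number is "the barrier"?

B: Start with the bonds that have to change: S8-C1 forms and O5-C7 breaks. In the same step C3-O5 rises to a double bond, S8-C3 drops to a single bond, C7-C9 rises to a double bond and C9-C1 drops to a single bond. As drawn, from left to right, this step is a [3,3] rearrangement of an O-allylic thiono compound to the S-allylic thiolo compound, drawn as one step. The atoms S8, C3, O5, C7, C9 and C1 make up a ring of six reacting atoms at the saddle point, a chair. There is one saddle point here, yet several numbers can be quoted for it. How high is it in bare electronic energy? Where does it stand once vibrations enter? What do enthalpy and free energy say, and what do the treatment of low modes and the standard state do to the value?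

Heights need a common footing: energies are given in electronic energy at ωB97M-V/def2-TZVP//B3LYP-D3(BJ)/def2-SVP in the gas phase and a barrier is counted from the reactant at its lowest located minimum, unless something else is named. Bare electronic energy gives the saddle point a barrier of 31.3 kcal/mol in electronic energy above the reactant at its lowest located minimum at ωB97M-V/def2-TZVP//B3LYP-D3(BJ)/def2-SVP in the gas phase. With zero-point energy counted in, the saddle point has a barrier of 29.7 kcal/mol in electronic energy with zero-point energy above the reactant at its lowest located minimum at ωB97M-V/def2-TZVP//B3LYP-D3(BJ)/def2-SVP in the gas phase.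

The enthalpy of activation is the enthalpy of the saddle point minus the enthalpy of the reactant, the heat taken up in reaching the saddle point at constant pressure. In enthalpy the step has a barrier of 29.5 kcal/mol in enthalpy above the reactant at its lowest located minimum at ωB97M-V/def2-TZVP//B3LYP-D3(BJ)/def2-SVP in the gas phase. At B3LYP-D3(BJ)/def2-SVP in the gas phase, enthalpy in place of electronic energy lowers the barrier, counted from the reactant at its lowest located minimum, by 1.8 kcal/mol.

Free energy comes next, and the harmonic treatment gives a barrier of 30.7 kcal/mol in free energy (harmonic, 1 atm) above the reactant at its lowest located minimum at ωB97M-V/def2-TZVP//B3LYP-D3(BJ)/def2-SVP in the gas phase. At B3LYP-D3(BJ)/def2-SVP in the gas phase, free energy (harmonic, 1 atm) in place of electronic energy moves the barrier, counted from the reactant at its lowest located minimum, by 0.6 kcal/mol: the two values count as about the same. Low modes are the next thing to change. Treated after Grimme, they give the step a barrier of 30.2 kcal/mol in free energy (low modes after Grimme, 1 atm) above the reactant at its lowest located minimum at ωB97M-V/def2-TZVP//B3LYP-D3(BJ)/def2-SVP in the gas phase.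

Now the standard state. On the molar scale the harmonic treatment gives a barrier of 30.7 kcal/mol in free energy (harmonic, 1 M) above the reactant at its lowest located minimum at ωB97M-V/def2-TZVP//B3LYP-D3(BJ)/def2-SVP in the gas phase. On that scale the Grimme treatment gives a barrier of 30.2 kcal/mol in free energy (low modes after Grimme, 1 M) above the reactant at its lowest located minimum at ωB97M-V/def2-TZVP//B3LYP-D3(BJ)/def2-SVP in the gas phase.

Where does the step lead? The step has a reaction energy of -8.6 kcal/mol in electronic energy between the minima at the two ends of the path at B3LYP-D3(BJ)/def2-SVP in the gas phase. The step has a reaction energy of -9.8 kcal/mol in electronic energy between the minima at the two ends of the path at ωB97M-V/def2-TZVP//B3LYP-D3(BJ)/def2-SVP in the gas phase.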